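`C=CC[N+:6](=[CH2:4])[O-:2].C[C:1]#[C:5]C`

How high is the barrier of this cycloaddition as the group on N6 changes, and what changes along with it?

Let us begin with the atoms as drawn. Take the allyl member, `C=CC[N+:6](=[CH2:4])[O-:2]`: N6 bears the allyl group and is bonded to O2 and to C4, a methylene end. Its partner is `C[C:1]#[C:5]C`, with a methyl group on C1 and another on C5, and that partner stays the same in all four members. The whole step, with labels on the reacting atoms, is `C=CC[N+:6](=[CH2:4])[O-:2].C[C:1]#[C:5]C>>C=CC[N:6]1[CH2:4][C:1](C)=[C:5](C)[O:2]1`. Two bonds form, C4-C1 and O2-C5, and the reacting atoms form a ring of five atoms at the transition state. C4-N6 drops to a single bond, and C1-C5, drawn triple, ends as a double bond inside the ring.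

The group on N6 is what differs from member to member. The other three nitrones are `[CH2:4]=[N+:6]([O-:2])c1ccccc1` with phenyl, `[CH2:4]=[N+:6]([O-:2])C1CC1` with cyclopropyl and `[CH2:4]=[N+:6]([O-:2])CC(=O)OC` with (methoxycarbonyl)methyl. Each group is joined to N6, the central atom of the unit O2, N6, C4. The members fall into two pairs. In the allyl and the (methoxycarbonyl)methyl members a methylene carbon stands on N6, and the double bond or the ester group lies one atom beyond it. In the phenyl and the cyclopropyl members a ring carbon stands on N6 itself.

What would one expect from these drawings alone? The forecaster reasoned that the alkyne would be a fairly electron-rich partner and that the nitrone should gain from having its frontier orbitals lowered. The forecaster expected that the inductive pull of the ester group would do this and would give the lowest barrier. The forecaster judged that the allyl group would act like an ordinary alkyl group and would come next. The forecaster expected that the cyclopropyl group would push electron density into the dipole and would stand above allyl. The forecaster reasoned that the phenyl group would stabilize the starting dipole by conjugation and that this conjugation would be lost as the new bonds form, so the phenyl member should have the highest barrier.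

Now we can turn to energies. Unless something else is named, an energy here is an electronic energy at ωB97M-V/def2-TZVP on geometries from B3LYP-D3(BJ)/def2-SVP in the gas phase and a barrier is counted from the separated molecules. On the sequence of the four members, the blind forecast that the barriers would rise in the order the (methoxycarbonyl)methyl member, the allyl member, the cyclopropyl member and the phenyl member does not hold: in rising order of the barrier in electronic energy above the separated molecules at ωB97M-V/def2-TZVP//B3LYP-D3(BJ)/def2-SVP in the gas phase: the (methoxycarbonyl)methyl member, 12.2 kcal/mol, and the phenyl member, 12.5 kcal/mol, about the same; the allyl member, 14.8 kcal/mol; the cyclopropyl member, 16.4 kcal/mol. Between them the calculation leaves a range of 4.2 kcal/mol between the lowest and the highest value of the barrier in electronic energy above the separated molecules at ωB97M-V/def2-TZVP//B3LYP-D3(BJ)/def2-SVP in the gas phase in the series.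

Now the reaction energies. For the ring-forming step, in rising order of the reaction energy in electronic energy between the separate, relaxed molecules of the two sides at ωB97M-V/def2-TZVP//B3LYP-D3(BJ)/def2-SVP in the gas phase: the (methoxycarbonyl)methyl member, -53.5 kcal/mol, and the phenyl member, -52.6 kcal/mol, about the same; the allyl member, -50.3 kcal/mol, and the cyclopropyl member, -49.9 kcal/mol, about the same. Does the reaction energy go along with the barrier here?

Among the four members, in every pair that differs in both, the lower barrier in electronic energy above the separated molecules at ωB97M-V/def2-TZVP//B3LYP-D3(BJ)/def2-SVP in the gas phase goes with the lower reaction energy between the separate, relaxed molecules of the two sides; in one further pair the barrier differs though the reaction energy does not.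

Next comes the transition state itself. The bond orders are of Wiberg's kind, in the IAO basis and the charges are IAO charges, at B3LYP-D3(BJ)/def2-SVP. The transition state is early in all four members. For the distance across the new carbon-oxygen bond, in rising order of the length of O2-C5 at the transition state: the allyl member, 2.18 Å, and the cyclopropyl member, 2.18 Å, and the (methoxycarbonyl)methyl member, 2.19 Å, about the same; the phenyl member, 2.23 Å. In terms of bond order, C4-C1 has covered 33% of the way to its product bond order at the transition state of the phenyl member, and O2-C5 has covered 24% of the way to its product bond order. For the cyclopropyl member, C4-C1 has covered 37% of the way to its product bond order at the transition state of the cyclopropyl member, and O2-C5 has covered 27% of the way to its product bond order. Turning to the allyl member, C4-C1 has covered 35% of the way to its product bond order at the transition state of the allyl member, and O2-C5 has covered 27% of the way to its product bond order. In the (methoxycarbonyl)methyl member, C4-C1 has covered 34% of the way to its product bond order at the transition state of the (methoxycarbonyl)methyl member, and O2-C5 has covered 27% of the way to its product bond order.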